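`C[c:7]1[n:8][cH:2][cH:10][n:3][n:4]1.N#CC[CH:9]=[CH2:1]`

What has to be made and what broken between C7, C9, C10 and C1? Look at the step as drawn: `C[c:7]1[n:8][cH:2][cH:10][n:3][n:4]1.N#CC[CH:9]=[CH2:1]>>C[C@:7]12[N:8]=[CH:2][C@H:10]([N:3]=[N:4]1)[CH2:1][C@@H:9]2CC#N`. The step drawn here, read from left to right, is a Diels-Alder reaction of an azine with an alkene.

On the left you have two molecules. One is a methyl-substituted six-membered ring of three carbons and three nitrogens, running C7, N8, C2, C10, N3, N4. The other is a nitrile with a terminal double bond between C9 and C1. On the right you have one molecule, a bicycle with C7 and C10 as its bridgeheads, joined by three two-atom bridges: N8 and C2, N4 and N3, C9 and C1. Which bonds are new? C7-C9 and C10-C1. Which are gone? As drawn, no bond breaks. And the bonds that stay between their atoms? C9-C1 drops to a single bond, and C7-N8, C7-N4, N3-C10 and C2-C10 each drop to a single bond. N8-C2 rises to a double bond, and N4-N3 rises to a double bond. What sits at the reacting atoms? At C7 you find the methyl group, at C10 a hydrogen, at C9 a hydrogen and the cyanomethyl group, and at C1 two hydrogens.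

All energies are electronic energies in the gas phase; a reaction energy is the difference between the separate, relaxed molecules of the two sides; both levels are run on one set of geometries, from B3LYP-D3(BJ)/def2-SVP. This step's reaction energy is -14.6 kcal/mol at B3LYP-D3(BJ)/def2-SVP and -9.3 kcal/mol at B3LYP-D3(BJ)/def2-TZVP; that is a shift of +5.3 kcal/mol. In this class, with 586 steps counted, the median shift is +6.0 kcal/mol and eight of ten fall between +5.1 kcal/mol and +7.5 kcal/mol; among those counted, this step lies inside that span. Given a further step of the class, the reaction energy at B3LYP-D3(BJ)/def2-TZVP is estimated as the one at B3LYP-D3(BJ)/def2-SVP plus 6.0 kcal/mol, usually to within 1.5 kcal/mol (how far the span above reaches from its median); it is the shift's spread that the margin measures: how near either level comes to the true value is another matter. Applied to this step, the rule turns -14.6 kcal/mol into -8.6 kcal/mol (plus 6.0 kcal/mol); the value computed at B3LYP-D3(BJ)/def2-TZVP is -9.3 kcal/mol; the difference, 0.7 kcal/mol, is inside the margin.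

How often such an estimate holds was counted on some computed cases of the class; for further cases it may hold less often.

On the same geometries the more reliable ωB97M-V/def2-TZVP gives this step a reaction energy of -18.5 kcal/mol.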